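Note to self: start from what the forecaster had. It saw the two structures, the bonds that change, the level, the medium and what was being asked. It saw no number of the calculation: no energy, no length, no bond order.

Partner A is `C[C:7](=[C:6]=O)C(C)C`, which bears C6 and C7, and partner B is `COC[CH:3]=[O:4]`, which bears C3 and O4. Partner A carries a methyl and an isopropyl group on C7. C6 is bonded to C7 and, by a double bond, to its own oxygen. In partner B, the aldehyde carbon C3 bears a methoxymethyl group and a hydrogen, and O4 is its carbonyl oxygen. C7-C3 and C6-O4 are the new bonds. C7-C6 drops to a single bond, and so does C3-O4. The product is drawn with a four-membered lactone ring.

The forecaster reasoned that C6 would be strongly electrophilic and that O4 would be the nucleophilic end of the carbonyl. It expected C6-O4 to be largely made at the transition state. The forecaster argued that C7-C3 should still be long there because the two alkyl groups on C7 would get in the way of C3. It thought those groups should make partner A more reactive toward the carbonyl carbon, but that their size should offset part of the gain. The methoxymethyl group was thought to raise the electrophilicity of C3 slightly. The forecaster reasoned that the uncatalysed gas-phase barrier should be raised by a four-membered ring closing through a twisted arrangement with two polar new bonds. The forecaster concluded that the transition state would be central overall, with one bond largely made and the other only starting in a moderately exothermic reaction.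

So there are things to check: the two contacts, the look of the saddle point, the height of the climb.

The calculation locates a saddle point with a single imaginary frequency of 490i cm-1, and the path runs in one stage. Take the new carbon-carbon bond: the optimised structure has C7-C3 measuring 2.23 Å at the transition state. The forecast of 2.35 Å for C7-C3 was 0.12 Å too long, which counts as a hit. Turning to the new carbon-oxygen bond, the same structure has C6-O4 measuring 1.94 Å. The forecast of 1.80 Å for C6-O4 was 0.14 Å too short, which counts as a hit. For scale, the path ends with C7-C3 measuring 1.56 Å at the product end of the path and C6-O4 measuring 1.37 Å.

How far have the bonds come at the saddle point? By bond order is meant the Wiberg bond order in the IAO basis, by charge the IAO charge, at B3LYP-D3(BJ)/def2-SVP. The computed transition state has a bond order of 0.34 for C7-C3 at the transition state and a bond order of 0.34 for C6-O4. The two drawn double bonds show a bond order of 1.32 for C7-C6 and a bond order of 1.40 for C3-O4. C7-C3 stands at 35% of its change in bond order, and C6-O4 stands at 32% of its change in bond order. On average the two forming bonds stand at 33% of their change in bond order. The blind forecast that the transition state would be central does not hold: the saddle point is early. C7-C3 and C6-O4 are about equally far along at the transition state. The two are more evenly formed, and C6-O4 is less advanced, than in the forecast of one bond largely made and the other only starting.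

The motion across the saddle point is next. C7-C3 makes up 27% of the stretching of the two forming bonds in the imaginary mode, and C6-O4 makes up 73% of the stretching of the two forming bonds in the imaginary mode. Then the charge passing between the two molecules: partner A has given up 0.12 e of charge at the transition state, and partner B has taken up 0.12 e of charge at the transition state.

Now the height of the climb. Energies are given in electronic energy with zero-point energy at ωB97M-V/def2-TZVP//B3LYP-D3(BJ)/def2-SVP in the gas phase, unless something else is named, and a barrier is counted from the separated molecules. Looking at the frontier orbitals, the gap from the HOMO of partner B to the LUMO of partner A at B3LYP-D3(BJ)/def2-SVP, 6.1 eV, is larger than the gap from the HOMO of partner A to the LUMO of partner B at B3LYP-D3(BJ)/def2-SVP, 4.8 eV. For the step as a whole, the calculation has a -32.3 kcal/mol reaction energy in electronic energy with zero-point energy between the separate, relaxed molecules of the two sides at ωB97M-V/def2-TZVP//B3LYP-D3(BJ)/def2-SVP in the gas phase. Next comes the cost of deforming the two molecules. The electronic distortion energy of partner A at B3LYP-D3(BJ)/def2-SVP in the gas phase, 21.3 kcal/mol, is larger than that of partner B, 9.9 kcal/mol. The 21.3 kcal/mol of electronic energy to distort partner A, the 9.9 kcal/mol of electronic energy to distort partner B and the electronic interaction energy of -9.0 kcal/mol between them add up to the barrier of 22.2 kcal/mol in electronic energy above the separated molecules at B3LYP-D3(BJ)/def2-SVP in the gas phase. The figure to remember for this step is a 27.4 kcal/mol barrier in electronic energy with zero-point energy above the separated molecules at ωB97M-V/def2-TZVP//B3LYP-D3(BJ)/def2-SVP in the gas phase. The blind forecast of 32.0 kcal/mol for the barrier in electronic energy with zero-point energy above the separated molecules at ωB97M-V/def2-TZVP//B3LYP-D3(BJ)/def2-SVP in the gas phase was 4.6 kcal/mol too high.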